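A: How high is the barrier for this ring to move?

B: Begin with the drawing. `[N:1]1([C@:9]([c:3]2nc(c(c(=O)n2C)O)C(=O)NCc2ccc(F)cc2)([CH3:6])[CH2:4][CH2:5][CH2:8][CH2:2]1)[CH3:7]`

A: The saturated ring runs N1-C2-C8-C5-C4-C9. N1 carries methyl C7, and C9 carries methyl C6 and a hydroxy pyrimidinone ring through C3. That ring bears a fluorobenzyl amide at its far edge.

B: The motion is a piperidine ring leaving its chair.

A: Which chair is the start?

B: The chair is the one in which C6 on C9 is equatorial, C3 on C9 is axial and C7 on N1 is axial. A chair with an axial group need not be the lower of the ring's two chairs.

A: And where does the ring go?

B: A chair stands at the start and a twist-boat at the end. Both energies and geometries were obtained with OrbMol v2 (a neural network potential).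

A: What did the forecaster reason from the drawing alone?

B: The forecaster took the unsubstituted ring as its baseline, with a half-chair-like crest and a twist-boat lying some way above the chair. It judged this starting chair already strained, with the heteroaryl group at C3 axial on quaternary C9 and pressing on the axial hydrogens at C2 and C5, and with methyl C7 axial on N1 and pressing on those at C8 and C4. It reasoned that a raised start would place both crest and end lower relative to it than in the plain ring. Moving towards the twist-boat would splay the axial groups away, at the price of eclipsing around the crowded C9-N1 bond, and it took that eclipsing as the main reason the barrier would not collapse. It thought the easy flattening of N1 would soften this somewhat, and that the heteroaryl ring would rotate to follow at little cost. It settled on a barrier slightly below the parent value and an end state only modestly uphill.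

A: And the calculation?

B: Energies are gas-phase electronic energy, measured from the starting minimum. The ring climbs over a 7.8 kcal/mol barrier. The path began from one starting conformer. The forecast of 9.5 kcal/mol for the barrier turned out 1.7 kcal/mol too high.

A: Where does the step finish?

B: The step ends 6.2 kcal/mol above its start. On the end minus the start the forecaster offered 3.5 kcal/mol, which is 2.7 kcal/mol too low. The profile also gives 1.6 kcal/mol for the reverse step.

A: What stands behind these energies?

B: The potential approximates ωB97M-V with def2-TZVPD.

A: What does the geometry do along the path?

B: The total pucker of the ring goes from 0.54 Å in the chair to 0.55 Å at the top and to 0.70 Å in the twist-boat. The sum of the three bond angles at N1 goes from about 340° in the chair to 337° at the top and to about 340° in the twist-boat.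

A: Does the path reach the other chair?

B: This is the first leg of a ring inversion; the way on to the other chair was not computed.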